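The bonds to be made and broken are read from `C[C:7](=[O:5])[N:3](C)[Si:8](C)(C)C(F)F>>C/[C:7]([O:5][Si:8](C)(C)C(F)F)=[N:3]\C`: Si8-O5 forms and Si8-N3 breaks. As drawn, from left to right, this step is a 1,3-shift of a silyl group from nitrogen to oxygen. The reactant is an amide of acetic acid with a fully substituted nitrogen. C7 is the carbonyl carbon: it bears a methyl group, a double bond to O5 and a single bond to N3. O5 is terminal, bonded to C7 alone. N3 carries three substituents, namely C7, a methyl group and the silyl silicon Si8, and it has no hydrogen. Si8 has four substituents as drawn: N3, two methyl groups and a difluoromethyl group. The two fluorine atoms stand on the carbon of the difluoromethyl group, which is attached directly to Si8, and neither fluorine is bonded to a reacting atom. Neither side of the reaction as drawn has a ring or a formal charge. The two methyl groups and the difluoromethyl group remain on Si8 in the product, and the methyl groups on C7 and N3 remain on those atoms. The product is a silyl imidate. Si8-O5 is its new bond, N3-C7 rises to a double bond, and C7-O5 drops to a single bond. O5 now bears C7 and Si8, N3 bears C7 and its methyl group, and C7 keeps its own methyl group. Barriers from the reactant at its lowest located minimum, in electronic energy, in the gas phase, on geometries optimised at B3LYP-D3(BJ)/def2-SVP. This step's barrier is 13.9 kcal/mol at B3LYP-D3(BJ)/def2-SVP and 11.2 kcal/mol at ωB97M-V/def2-TZVP: it moves by -2.7 kcal/mol. Of its class 105 steps are computed alike: for them that move has a median of -2.1 kcal/mol, and eight of ten lie between -3.5 kcal/mol and -1.5 kcal/mol: this step lies inside that span. The barrier at B3LYP-D3(BJ)/def2-SVP with the class's median added came within 1.4 kcal/mol of the barrier at ωB97M-V/def2-TZVP in eight of ten or more of these steps: allow for as much on a next step of the class. On this step itself 13.9 kcal/mol with the median added gives 11.8 kcal/mol, 0.6 kcal/mol from the 11.2 kcal/mol at ωB97M-V/def2-TZVP: within that allowance; with nothing added the two barriers lie 2.7 kcal/mol apart; this step is one of the 105 steps counted.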